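In the reactant, an amino group and a methyl group sit on one alkene carbon, while a methyl group and a methylene link to an amide sit on the other: `C/[C:1](N)=[C:4](\C)C[C:7](N)=[O:5]>>C[C:1]1(N)[O:5][C:7]2(N)C[C:4]21C`. In this step a carbon-carbon bond forms, a carbon-oxygen bond forms, a carbon-carbon double bond becomes a single bond and a carbon-oxygen double bond becomes a single bond; the steps of its class, steps that start from one molecule, taken from a public data set and computed anew, all share this pattern of bonds between the same elements. The class takes in which changing bonds share an atom and leaves out all else in a structure; in size the members go up to 9 non-hydrogen atoms.

The reactant is a single open-chain molecule. C1 and C4 are the two carbons of the double bond. C1 bears a methyl group and an amino group. C4 bears a methyl group and the methylene carbon of the chain. That methylene carbon joins C4 to C7, the carbonyl carbon of the amide, and C7 bears an amino group and the double-bonded oxygen O5.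

C7-C4 forms between the amide carbon and the alkene carbon next to the methylene. C1-O5 forms between the carbonyl oxygen and the alkene carbon that bears the amino group. C1-C4 drops to a single bond, and C7-O5 drops to a single bond.

The product has two rings that share the new C7-C4 bond: a three-membered ring of C4, C7 and the methylene carbon, and a four-membered ring of C1, O5, C7 and C4. O5 is now a ring oxygen between C1 and C7. C1 and C7 each keep an amino group on a saturated carbon, and C4 bears its methyl group and three ring bonds.

B3LYP-D3(BJ)/def2-SVP, gas phase, for energies, geometries and harmonic frequencies alike; in this class one molecule passes through the saddle point, and both barriers count from the minimum at the reactant end of the path. No vibration is ever at rest; what all of them keep at absolute zero is the zero-point energy, and its change enters the barrier. -1.6 kcal/mol: that is the correction of this step, whose barrier is 67.7 kcal/mol in electronic energy and 66.1 kcal/mol with zero-point energy. Over 107 counted steps of the class: a median correction of -1.6 kcal/mol, -2.5 kcal/mol to -1.0 kcal/mol for four in five; this step's correction lies inside that range. With 1.6 kcal/mol taken off, the electronic barrier met the barrier with zero-point energy within 0.9 kcal/mol in at least four of five counted steps; the same serves for a further step of the class. Checked on this step itself: 66.1 kcal/mol from the rule, 66.1 kcal/mol from the calculation, a distance of 0.0 kcal/mol, inside the margin.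

How often such an estimate holds was counted on some computed cases of the class; for further cases it may hold less often.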